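The bonds to be made in `O=C/[CH:1]=[CH:2]/C(F)(F)F.C[C:7](=[O:3])[O:4][OH:8]>>O=C[C@@H:1]1[C@@H:2](C(F)(F)F)[O:8]1.C[C:7]([OH:3])=[O:4]` are C1-O8, C2-O8 and H8-O3. The bonds to be broken are O8-H8 and O8-O4. The step drawn here, read from left to right, is an epoxidation of an alkene by a peracid (the Prilezhaev reaction).

The alkene is a chain of four carbons. C1 bears a formyl group and one hydrogen, C2 bears a trifluoromethyl group and one hydrogen, and the double bond C1-C2 is drawn with the formyl and trifluoromethyl groups on opposite sides. The peracid bears a methyl group on C7. C7 is double-bonded to O3 and single-bonded to O4, and O4 is joined to O8, which carries H8. The reacting atoms of this molecule thus form the chain O3, C7, O4, O8, H8, with O8 bound to O4 and H8 alone. All the molecules on both sides are drawn neutral.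

The oxygen passed to the alkene is O8. C1-O8 forms and C2-O8 forms, both on this one oxygen, and C1-C2 drops to a single bond. O8-O4 breaks, which separates O8 from the peracid. O8-H8 breaks and H8-O3 forms, which places the hydrogen on the former carbonyl oxygen. Within the peracid, C7-O3 drops to a single bond and O4-C7 rises to a double bond. The bonds within the formyl, trifluoromethyl and methyl groups stand outside these changes.

What is new in the products is a three-membered epoxide ring of C1, C2 and O8, with the formyl group on C1 and the trifluoromethyl group on C2, and acetic acid, whose hydroxyl oxygen is O3 and whose carbonyl oxygen is O4.

B3LYP-D3(BJ)/def2-SVP for energies, geometries and harmonic frequencies alike, ideal gases at 298.15 K and 1 atm each; in this class two molecules meet at the saddle point, and barriers count from the separated molecules. From electronic to Gibbs free energy a barrier adds three changes: zero-point energy, thermal enthalpy, and entropy times minus the temperature. The barrier goes from 16.8 kcal/mol in electronic energy to 28.2 kcal/mol in free energy: by +11.4 kcal/mol. Two molecules become one unit at the saddle point, so free motion turns into vibration: the entropy term alone comes to +12.0 kcal/mol. 177 reactions counted for the class: a median correction of +10.8 kcal/mol, four in five between +10.2 kcal/mol and +11.8 kcal/mol; here it lies inside that range. Among these reactions a correction of +10.8 kcal/mol brought the electronic barrier to the one in free energy, within a margin of 1.0 kcal/mol, in at least four cases in five. Here: 16.8 kcal/mol plus 10.8 kcal/mol makes 27.6 kcal/mol, against 28.2 kcal/mol computed: 0.6 kcal/mol apart, inside the margin. This step's electronic barrier is better taken from ωB97M-V/def2-TZVP, which on the same geometries gives 31.0 kcal/mol.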